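The reaction as drawn is `[N-:7]=[N+:4]=[O:8].COC(=O)CN1C(=O)[CH:1]=[CH:3]C1=O>>COC(=O)CN1C(=O)[C@@H:1]2[O:8][N:4]=[N:7][C@@H:3]2C1=O`. As drawn, from left to right, this step is a 1,3-dipolar cycloaddition of nitrous oxide to an alkene.

Start at the alkene. C1 and C3 are joined by the double bond, each carries one hydrogen, and each is bonded to a carbonyl carbon of an imide. Both carbonyl groups are tied to the same nitrogen, and this closes a five-membered ring of that nitrogen, the two carbonyl carbons, C1 and C3. The ring nitrogen bears a methylene group, and the methylene carbon is bonded to the carbonyl carbon of a methyl ester. The ester group stands outside the ring and is bonded to neither C1 nor C3. Each alkene carbon has the same kinds of neighbours as drawn: a hydrogen, a carbonyl carbon and the other alkene carbon.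

The other molecule is nitrous oxide, a chain of three atoms with N4 in the middle, N7 at one end and O8 at the other. N4 carries a formal positive charge, N7 a formal negative charge, and O8 none. Both links of the chain are drawn as double bonds, and the molecule holds neither carbon nor hydrogen.

Two bonds form: O8-C1 and N7-C3. C1-C3 drops to a single bond. O8-N4 drops to a single bond. N7-N4 is drawn double on both sides of the arrow. The product has no formal charges as drawn. Its new feature is a five-membered ring of C1, O8, N4, N7 and C3, fused to the imide ring along C1-C3, with oxygen now on C1 and nitrogen on C3.

B3LYP-D3(BJ)/def2-SVP, gas phase, for energies, geometries and harmonic frequencies alike; in this class two molecules meet at the saddle point, and both barriers count from the separated molecules. Added here is the change in zero-point energy, the energy that a molecule's vibrations keep even at absolute zero. A correction of +0.8 kcal/mol leads from 23.7 kcal/mol in electronic energy to 24.5 kcal/mol with zero-point energy. Over 76 counted reactions of the class: a median of +0.8 kcal/mol, +0.5 kcal/mol to +1.1 kcal/mol for four in five. A margin of 0.3 kcal/mol around the electronic barrier plus 0.8 kcal/mol took in at least four in five of these reactions: keep it for a further reaction. Here: 23.7 kcal/mol plus 0.8 kcal/mol makes 24.5 kcal/mol, against 24.5 kcal/mol computed: 0.0 kcal/mol apart, inside the margin.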